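A: Start with the drawing, `C=[C:6]1C(=O)[NH:7][C:1]1=[CH2:4]`. It is a four-membered ring holding N7, a carbonyl carbon, C6 and C1. C6 carries an exocyclic methylene group and sits next to the carbonyl carbon. C1 carries the other exocyclic methylene, C4, and is bonded to N7, which bears a hydrogen.

B: And the product?

A: `C=[C:6]1C(=O)[NH+:7]=[C-:1][CH2:4]1`, a five-membered ring. C4 has moved into the ring between C1 and C6. C6-C4 forms and C1-C6 breaks. As drawn, C1-C4 drops to a single bond and N7-C1 rises to a double bond, leaving a formal negative charge on C1 and a formal positive charge on N7.

B: So C6 migrates from C1 to its neighbour C4. What would one say without numbers?

A: The forecaster reasoned that the separated charges of the product would be costly. It thought that nothing in the ring could spread the negative charge at C1, since the carbonyl group is attached to N7. The forecaster concluded that the product should lie above the reactant, so the transition state should be late.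

B: And the sequence of the two bonds?

A: The forecaster argued that stretching of the ring bond C1-C6 should drive the migration, so its breaking should run ahead of the forming of C6-C4. It expected a single transition state with no hidden intermediate. For the height of the barrier the forecaster assumed a value typical of uncatalysed carbon shifts into a charge-separated product.

B: Then walk along the path. Conventions before anything else.

A: Two of them. For what follows, energies are given in electronic energy at B3LYP-D3(BJ)/def2-SVP in the gas phase, unless something else is named, and a barrier is counted from the minimum at the reactant end of the path. Also, by bond order is meant the Wiberg bond order in the IAO basis, by charge the IAO charge.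

B: Where do C6, C1 and C4 stand at the top?

A: There the three carbons form a three-membered ring, with N7-C1 outside it, and at 46% of the stretch of the path in which the bonds change the electronic energy at B3LYP-D3(BJ)/def2-SVP in the gas phase is 79.0 kcal/mol above the minimum at the reactant end of the path, with C6-C4 at 1.79 Å (bond order 0.54), C1-C6 at 1.66 Å (0.67).

B: So what is the barrier, and does a second level move it?

A: The path's own value is a 79.0 kcal/mol barrier in electronic energy above the minimum at the reactant end of the path at B3LYP-D3(BJ)/def2-SVP in the gas phase. Beside it stands a 74.1 kcal/mol barrier in electronic energy above the minimum at the reactant end of the path at ωB97M-V/def2-TZVP//B3LYP-D3(BJ)/def2-SVP in the gas phase.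

B: Against the estimate?

A: The blind forecast of 50.0 kcal/mol for the barrier in electronic energy above the minimum at the reactant end of the path at B3LYP-D3(BJ)/def2-SVP in the gas phase lies 29.0 kcal/mol under the calculated value.

B: What about the position of the saddle point?

A: On that question, the blind forecast that the transition state would be late does not hold: judged by how far the bond changes have come, the transition state is central.

B: Now the sequence of C6-C4 and C1-C6.

A: The forecast that C1-C6 would change before C6-C4 along the path is one that the numbers lean against: at the transition state they put the forming of C6-C4 ahead, though not by enough on every measure for a firm call.

B: Look next at the product end, at the new ring bond and the old one.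

A: Close to the end, at 96% of the stretch of the path in which the bonds change the electronic energy at B3LYP-D3(BJ)/def2-SVP in the gas phase is 46.5 kcal/mol above the minimum at the reactant end of the path, with C6-C4 at 1.53 Å (bond order 0.95), C1-C6 at 2.12 Å (0.09).

B: Is there any second hump or resting place between those points?

A: Regarding the shape of the path, the blind forecast that the path would run in one stage holds: the path runs in one stage.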